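Start with what the drawing settles: `c1(NC(c2ccc(-c3ccc(F)cc3)cc2)=O)cc2c(cc(CN3CCCC3)c[n:1]2)cc1F.[CH3:8][Br:3]>>C(=O)(c1ccc(cc1)-c1ccc(cc1)F)Nc1c(cc2c(c1)[n+:1]([CH3:8])cc(c2)CN1CCCC1)F.[Br-:3]`. N1 sits in a six-membered ring fused to a benzene ring. One neighbour of N1 is a ring-fusion carbon, and the other is a ring carbon bearing hydrogen. The next ring carbon along carries the pyrrolidinylmethyl group. The fused benzene ring carries the fluorine and the amide nitrogen. C8 is a methyl carbon, with Br3 as its one other substituent. Which bonds have to change? N1-C8 forms and C8-Br3 breaks. The drawing shows a displacement of halide from an alkyl halide by the ring nitrogen of a pyridine-type ring.

What can the structures alone support? The forecaster reasoned that two neutral molecules would become a separated ion pair. It expected a late transition state. The forecaster thought N1 a moderate nucleophile. The forecaster judged that the ring substituents would have small, offsetting effects. Bromide as the leaving group should lower the barrier, and attraction between the large ring system and the polar transition state should lower it too. The forecaster expected a stretched C8-Br3 bond and a forming N1-C8 bond that should remain longer than a finished bond.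

Those are arguments, and the numbers have to be checked one at a time. The neural network potential OrbMol v2 supplied both energies and geometries. Gas-phase electronic energy is meant, measured from the separated molecules, where nothing else is named.

Two reference lengths are needed for a fair reading. The bromomethane has a C8-Br3 length of 1.94 Å in the path's first minimum. The product has an N1-C8 separation of 1.48 Å at the path's end. What about the saddle point itself? The optimised structure shows 1.91 Å for N1-C8 and 2.50 Å for C8-Br3 at the transition state. The guess of 2.02 Å for N1-C8 proved 0.11 Å too long. For the breaking bond, the guess of 2.47 Å for C8-Br3 came out 0.03 Å too short.

Distances alone leave a question open: how much bonding do they carry? GFN2-xTB gave both the charges and the Wiberg bond orders. The transition state has N1-C8 with a bond order of 0.43 at the saddle point and C8-Br3 with a bond order of 0.50. Which partner gives electrons? In the calculation, the substrate has given up charge at the saddle point, and the bromomethane has taken up charge at the saddle point.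

One question remains: how high is the saddle point? The step faces a 26.7 kcal/mol barrier. The blind guess of 20.0 kcal/mol for the barrier came out 6.7 kcal/mol too low. The path was traced from a single starting conformer. The potential aims to copy ωB97M-V with def2-TZVPD.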